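Exam question: how high is the barrier of the step below at the level where its geometry was found, and what do other levels give on those same structures?

In the step `CC(=O)O[C:4]1=[CH:7][S:9][C:1](C)(C)[CH:3]=[CH:8]1>>CC(=O)O/[C:4]([CH:7]=[S:9])=[CH:8]/[CH:3]=[C:1](C)C`, C1 carries two methyl groups and is bonded to S9 and C3, while C4 carries the acetyloxy group and is bonded to C7, the ring carbon that holds one hydrogen and is joined to S9. The drawn ring has six members: S9, C1, C3, C8, C4 and C7.

The step drawn here, read from left to right, is a six-electron ring opening of a 2H-thiopyran, in which the bond from sulfur to the saturated ring carbon breaks, to an open-chain thiocarbonyl compound with a cis middle double bond.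

Setting the two sides against each other, S9-C1 breaks. S9-C7 rises to a double bond. C1-C3 rises to a double bond. C8-C4 rises to a double bond. C3-C8 drops to a single bond. C4-C7 drops to a single bond.

How high does the saddle point of this change stand, and what number does each further level put on it? The saddle point and the minima on both sides were optimised at B3LYP-D3(BJ)/def2-SVP, and every other level here is a single point on those structures.

For the energies, the level here is B3LYP-D3(BJ)/def2-SVP in the gas phase and the kind of energy electronic energy, save where another is named; a barrier is measured from the reactant at its lowest located minimum. The geometry's own level yields a barrier above the reactant at its lowest located minimum, in electronic energy at B3LYP-D3(BJ)/def2-SVP in the gas phase that comes to 22.3 kcal/mol. The first single point brings a barrier above the reactant at its lowest located minimum, in electronic energy at M06-2X/6-311+G(d,p)//B3LYP-D3(BJ)/def2-SVP in the gas phase that comes to 28.3 kcal/mol. Changing the basis set alone leads to a barrier above the reactant at its lowest located minimum, in electronic energy at M06-2X/def2-TZVP//B3LYP-D3(BJ)/def2-SVP in the gas phase that comes to 29.5 kcal/mol. A third single point, with another functional, has a barrier above the reactant at its lowest located minimum, in electronic energy at ωB97X-D/def2-TZVP//B3LYP-D3(BJ)/def2-SVP in the gas phase that comes to 29.3 kcal/mol. The last one in the series keeps that basis set and shows a barrier above the reactant at its lowest located minimum, in electronic energy at ωB97M-V/def2-TZVP//B3LYP-D3(BJ)/def2-SVP in the gas phase that comes to 30.7 kcal/mol.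

Now the reaction energies, taken in the same order, from the ring to the open-chain thiocarbonyl compound. The geometry's own level yields a reaction energy between the reactant and the product, each at its lowest located minimum, in electronic energy at B3LYP-D3(BJ)/def2-SVP in the gas phase that comes to 10.4 kcal/mol. The first single point brings a reaction energy between the reactant and the product, each at its lowest located minimum, in electronic energy at M06-2X/6-311+G(d,p)//B3LYP-D3(BJ)/def2-SVP in the gas phase that comes to 14.7 kcal/mol. Its partner with the other basis set has a reaction energy between the reactant and the product, each at its lowest located minimum, in electronic energy at M06-2X/def2-TZVP//B3LYP-D3(BJ)/def2-SVP in the gas phase that comes to 14.8 kcal/mol. The third single point shows a reaction energy between the reactant and the product, each at its lowest located minimum, in electronic energy at ωB97X-D/def2-TZVP//B3LYP-D3(BJ)/def2-SVP in the gas phase that comes to 14.5 kcal/mol. The series closes with a reaction energy between the reactant and the product, each at its lowest located minimum, in electronic energy at ωB97M-V/def2-TZVP//B3LYP-D3(BJ)/def2-SVP in the gas phase that comes to 17.0 kcal/mol.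

What remains is the distance of each barrier from the one at the geometry's own level, again in the same order. For the first single point, going from B3LYP-D3(BJ)/def2-SVP to M06-2X/6-311+G(d,p)//B3LYP-D3(BJ)/def2-SVP, in electronic energy in the gas phase, raises the barrier, counted from the reactant at its lowest located minimum, by 6.0 kcal/mol. With the basis set changed, going from B3LYP-D3(BJ)/def2-SVP to M06-2X/def2-TZVP//B3LYP-D3(BJ)/def2-SVP, in electronic energy in the gas phase, raises the barrier, counted from the reactant at its lowest located minimum, by 7.2 kcal/mol. For the third single point, going from B3LYP-D3(BJ)/def2-SVP to ωB97X-D/def2-TZVP//B3LYP-D3(BJ)/def2-SVP, in electronic energy in the gas phase, raises the barrier, counted from the reactant at its lowest located minimum, by 7.0 kcal/mol. For the last of the series, going from B3LYP-D3(BJ)/def2-SVP to ωB97M-V/def2-TZVP//B3LYP-D3(BJ)/def2-SVP, in electronic energy in the gas phase, raises the barrier, counted from the reactant at its lowest located minimum, by 8.4 kcal/mol.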